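How far along its path does the saddle point of this step lie, and where does the step stand among others of its class?

Start with the groups on the reacting atoms, as drawn: `COC[C@:1]1(C)[CH:4]=[CH:6][CH2:5]1>>COC/[C:1](C)=[CH:4]\[CH:6]=[CH2:5]`.

As drawn, from left to right, this step is an electrocyclic ring opening of a cyclobutene.

The reactant, `COC[C@:1]1(C)[CH:4]=[CH:6][CH2:5]1`, is a cyclobutene, a four-membered carbon ring with one double bond. C1 is the substituted ring carbon. It carries a methyl group and a methoxymethyl group and bears no hydrogen, and as drawn it is the stereocentre of the reactant. The methoxymethyl group is tied to C1 through its methylene carbon, which places the oxygen one carbon away from C1, and a methyl group sits on that oxygen. C5, the neighbour of C1 on the other side of the ring, is a plain ring methylene with two hydrogens and no group on it. C4 and C6 are the two carbons of the ring double bond, each with one hydrogen and no other group. C4 is bonded to C1 and C6 is bonded to C5, and the ring runs C1, C4, C6, C5 and back to C1.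

Now the changes, read from the two structures. Four bonds are involved: one breaks and three change their order. The ring bond C1-C5 breaks. Nothing joins two atoms that were unbonded in the reactant. C1-C4 rises to a double bond. C6-C5 rises to a double bond. C4-C6 drops to a single bond. Every hydrogen stays on its carbon, and reactant and product are isomers.

The product, `[CH2:5]=[CH:6]/[CH:4]=[C:1](/C)COC`, is an open-chain diene, with its four carbons in the order C1, C4, C6, C5. C1 keeps its methyl and methoxymethyl groups and is now the substituted end of the diene, and it is no longer a stereocentre. C5 is the methylene end. The methoxymethyl oxygen and both methyl groups stand outside the bonds that change. The two atoms of the breaking bond thus differ as drawn: C1 bears two groups and C5 bears none.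

How far has C1-C5 come at the saddle point, then, and how does this step stand beside the others of its class?

A bond's progress is the share made of its change in Wiberg bond order from end to end of the path; the energies, electronic, in the gas phase, at B3LYP-D3(BJ)/def2-SVP, count from the minimum at the reactant end of the path. The step has a barrier of 32.7 kcal/mol and a reaction energy of -10.6 kcal/mol. The saddle point in numbers: C1-C5 2.18 Å (bond order 0.56). The breaking bond has come 46% of its way at the saddle point; the 210 steps of its class computed alike show a median of 45%, eight of ten between 41% and 49%: this step lies inside that span. Of these steps the half with a reaction energy of -9.5 kcal/mol or under has its saddle points at a median of 46%, the other half at 43%: 3 points apart, the more downhill half the further along, but step by step no tie bears it out (a correlation of +0.08 between reaction energy and progress): in this class the two halves do not part clearly; this step is of the more downhill half. Three classes computed alike, in the order of their median reaction energies, each with that median and with the median of how far the bonds have come at its saddle points: 405 steps of the kind a 1,3-dipolar cycloaddition of a sulfine (a thiocarbonyl oxide) to an alkyne: -57.5 kcal/mol, 30%; 2,117 steps of the kind a Claisen-type [3,3]-sigmatropic rearrangement of an allyl vinyl or allyl aryl ether, sulfide or amine: -16.3 kcal/mol, 44%; this step's own class, 210 steps: -9.5 kcal/mol, 45%. In this step's class the bonds have come within 4 points of the class's median in eight of ten or more of the steps: so much to allow for on a next step of the class. At the more reliable ωB97M-V/def2-TZVP the median reaction energy for the 1,3-dipolar cycloaddition of a sulfine to an alkyne would be about -50 kcal/mol in place of -57.5 kcal/mol.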